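Let us begin with what is drawn. `[CH:1]#[N+:2][CH2-:7]` is a chain of three heavy atoms: C1 carries one hydrogen and is triply bonded to N2, which bears the formal positive charge, and C7 on the other side of N2 is a methylene end with the formal negative charge. Its partner `[CH2:8]=[C:9](C)SC` has a double bond between C8 and C9. C8 is a bare methylene end, and C9 carries a methyl group and a methylthio group, with the sulfur attached directly to that carbon. Each reactant offers two ends, and the ends can pair up in two ways.

On path 1 the new bonds are C1-C8 and C7-C9: `[CH:1]#[N+:2][CH2-:7].CS[C:9](C)=[CH2:8]>>CS[C@@:9]1(C)[CH2:7][N:2]=[CH:1][CH2:8]1`. This gives `CS[C@:9]1(C)[CH2:8][CH:1]=[N:2][CH2:7]1`, with the sulfur-bearing carbon joined to C7. On path 2 the new bonds are C1-C9 and C7-C8: `[CH:1]#[N+:2][CH2-:7].CS[C:9](C)=[CH2:8]>>CS[C@@:9]1(C)[CH:1]=[N:2][CH2:7][CH2:8]1`. This gives `CS[C@@:9]1(C)[CH:1]=[N:2][CH2:7][CH2:8]1`, with the sulfur-bearing carbon joined to C1. Each product, as drawn, is a five-membered ring. C8-C9 drops to a single bond, and C1-N2 from a triple to a double bond, on either path.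

What would one expect from these structures alone? The forecaster reasoned that C7 would be the donor end of the dipole, which is probably mistaken: in a simple nitrile ylide like this one, the donor end is usually the nitrile carbon, C1. It reasoned that C1 would become the acceptor end as the dipole bends, which is probably also mistaken, since bending builds lone-pair character at C1. The forecaster thought that the sulfur lone pair would push density onto C8 and leave C9 relatively electron-poor. From those premises it argued that C7 with C9 and C1 with C8 would be the matched pairing, and that both pairings of path 2 would be mismatched. The forecaster judged that the two groups on C9 would count against path 1, but that the electronic polarisation would outweigh them. The forecaster expected that path 1 would have the lower barrier.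

On energies, what follows is electronic energy at ωB97M-V/def2-TZVP on geometries from B3LYP-D3(BJ)/def2-SVP in the gas phase wherever nothing else is named, with each barrier counted from the separated molecules. The blind forecast that path 1 would have the lower barrier does not hold: the barrier in electronic energy above the separated molecules at ωB97M-V/def2-TZVP//B3LYP-D3(BJ)/def2-SVP in the gas phase on path 2, 8.0 kcal/mol, and that on path 1, 8.2 kcal/mol, are about the same.

Now we walk each path up to its saddle point, and for progress along the new bonds we need a measure: the bond orders are of Wiberg's kind, in the IAO basis, at B3LYP-D3(BJ)/def2-SVP. We take path 1 first. C1-C8 at the transition state of path 1, 2.35 Å, is shorter than C7-C9, 2.53 Å. On the bond orders, C1-C8 has covered 27% of the way to its product bond order at the transition state of path 1, and C7-C9 has covered 23% of the way to its product bond order. Putting those two figures on the board, at the transition state of path 1, C1-C8 and C7-C9 are about equally far along.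

We turn to path 2 and ask the same two questions. C1-C9 at the transition state of path 2, 2.42 Å, and C7-C8, 2.44 Å, are about the same. For its bond orders, C1-C9 has covered 23% of the way to its product bond order at the transition state of path 2, and C7-C8 has covered 26% of the way to its product bond order. Again we set the two new bonds side by side: at the transition state of path 2, C7-C8 and C1-C9 are about equally far along. With both saddle points drawn next to each other, the transition state is early in both paths.

Now we put the two heights beside each other. The barrier in electronic energy above the separated molecules at ωB97M-V/def2-TZVP//B3LYP-D3(BJ)/def2-SVP in the gas phase of path 1 and that of path 2 lie 0.2 kcal/mol apart, which counts as about the same. Path 2 and path 1 lie too close to name a winner.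

Beyond the saddle points lie the two rings. The reaction energy in electronic energy between the separate, relaxed molecules of the two sides at ωB97M-V/def2-TZVP//B3LYP-D3(BJ)/def2-SVP in the gas phase on path 2, -76.4 kcal/mol, is lower than that on path 1, -74.8 kcal/mol.

One more pair of barriers belongs on the board: the barrier in electronic energy above the separated molecules at B3LYP-D3(BJ)/def2-SVP in the gas phase on path 2, 5.3 kcal/mol, and that on path 1, 5.2 kcal/mol, are about the same.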